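Look first at what surrounds the two reacting atoms in `COc1cc2[n:6]ccc(-c3cnc(cc3)C(O)=O)c2cc1.c1c([CH2:7][Br:2])ccc(F)c1>>c1(ncc(-c2c3ccc(cc3[n+:6]([CH2:7]c3ccc(cc3)F)cc2)OC)cc1)C(O)=O.[Br-:2]`. N6 is the ring nitrogen of the substrate, and its two neighbours are a ring carbon bearing hydrogen and a fused ring carbon. C7 is a methylene carbon carrying Br2 and a benzene ring with fluorine para to it. The methoxy group and the ring with the carboxylic acid are attached elsewhere on the substrate. One bond forms, N6-C7, and one breaks, C7-Br2.

In kind, the step is a substitution of halide by the ring nitrogen of a pyridine-type ring.

The forecaster reasoned that the benzylic position would help at C7 and that the fluorine would change little. The forecaster expected a long C7-Br2 in the transition state since bromide would leave well. It reasoned that the hydrogen on the peri carbon beside N6 would keep N6-C7 from getting very short. It expected a somewhat long N6-C7 as well. The forecaster judged that the methoxy group and the pyridyl acid substituent would nearly cancel in their effect on N6. It reasoned that attraction between the two large partners would lower the transition state. It argued that separating charge between two neutral molecules would remain costly. The forecaster concluded that the transition state would sit clearly above the reactants.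

Computed geometry comes next, with C7-Br2 at 1.97 Å at the path's start and N6-C7 measuring 1.48 Å at the end of the path. Between these stands N6-C7 at 1.94 Å and C7-Br2 at 2.60 Å in the transition state. On the forming bond, the forecast of 2.10 Å for N6-C7 proved 0.16 Å too long. The forecast of 2.52 Å for C7-Br2 ended up 0.08 Å too short.

How much bonding do those two distances carry? GFN2-xTB gave charges and Wiberg bond orders. The computed structure shows N6-C7 with a bond order of 0.40 at the transition state and C7-Br2 with a bond order of 0.41.

Which partner gives up electrons? The substrate has given up charge at the saddle point, and the fluorobenzyl bromide has taken up charge at the transition state.

How high is the step? Behind the energies and structures stands a neural network potential, OrbMol v2. Values are gas-phase electronic energy, measured from the separated molecules, except where stated. The calculation puts this step at a 25.9 kcal/mol barrier. The blind guess of 17.0 kcal/mol for the barrier turned out 8.9 kcal/mol too low. One starting conformer stands behind the barrier. The potential was built to copy ωB97M-V with def2-TZVPD.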